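For the rearrangement `C/[CH:2]=[CH:6]/[CH2:5][SiH2:9]c1cc(F)cc(F)c1>>C[C@H:2]([CH:6]=[CH2:5])[SiH2:9]c1cc(F)cc(F)c1`, which bonds change, and how high is the barrier?

Si9-C2 has to form and Si9-C5 has to break. These two bonds share the silicon atom, so one atom changes its carbon partner. The chain must then rearrange its double bond: C6-C2 drops to a single bond and C5-C6 rises to a double bond.

Reactant and product are neutral isomers, made of the same atoms in a new arrangement. In the reactant, the four-carbon chain runs from a methyl group through C2 and C6 to C5. C2 and C6 are joined by a double bond drawn trans, and C5 is a methylene carbon that carries Si9, so silicon stands at the end of the chain. In the product, Si9 stands on C2, an inner carbon of the same chain. C2 now bears a hydrogen atom, the methyl group, C6 and Si9. These are four different groups, so C2 is a stereocentre, and the product is drawn as one enantiomer. C6 and C5 make up a terminal vinyl group, with C5 as its methylene end.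

C6 stands between C2 and C5 on both sides of the arrow, and it bonds to Si9 in neither drawing. The silyl group therefore crosses a three-carbon allyl unit from one end to the other, while the double bond moves the opposite way. The rest of the molecule keeps its connections: Si9 holds its two hydrogen atoms and its benzene ring, whose two fluorine atoms stand meta to silicon. What remains to be found is the height of the saddle point between these two structures.

Energies are electronic, at B3LYP-D3(BJ)/def2-SVP; the barrier is counted from the minimum at the reactant end of the path; each number in a solvent rests on single points at the gas-phase geometries and is set against the gas phase; 0.5 kcal/mol or less counts as about the same. In the calculation, the migration of Si9 from C5 to C2 has a barrier of 48.0 kcal/mol in the gas phase. Acetonitrile lowers the barrier by 0.4 kcal/mol in the conductor-like model and lowers it by 0.2 kcal/mol in SMD: both count as about the same as in the gas phase. Toluene lowers the barrier by 0.2 kcal/mol in the conductor-like model and raises it by 0.1 kcal/mol in SMD: both count as about the same as in the gas phase. Acetonitrile and toluene leave the barrier about where the other does, 0.2 kcal/mol apart, both in the conductor-like model. By charge is meant the IAO charge. The labelled atoms are the silicon atom Si9 and the three allyl carbons C2, C6 and C5 as drawn, and at them Si9-C2 forms, Si9-C5 breaks, C5-C6 rises to a double bond and C6-C2 drops to a single bond. At the transition state the labelled atoms bear 0.15 e more charge, signs aside, than at the reactant end of the path. Of every 100 steps computed alike whose labelled atoms bear over 0.10 e more charge, signs aside, at the transition state, acetonitrile in the conductor-like model lowers the barrier in 62, leaves it about the same in 21 and raises it in 17: this step is one of the 21 with about the same barrier; in SMD acetonitrile leaves this step's barrier about the same.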